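The bonds to be made and broken stand in the reaction `COC(=O)C[S@@:3](=O)[O:7][CH2:1][CH:2]=[CH2:6]>>COC(=O)C[S:3](=O)([CH2:6][CH:2]=[CH2:1])=[O:7]`: C6-S3 has to form and C1-O7 has to break. As drawn, from left to right, this step is a [2,3] rearrangement of an allyl sulfinate to an allyl sulfone. The reactant is a sulfinate ester whose sulfur, S3, is a stereocentre as drawn. S3 bears a terminal oxygen, the bridging oxygen O7, and a methylene carbon that joins it to a methyl ester group. O7 links S3 to the allyl chain, in which C1 is the methylene carbon attached to O7, C2 is the methine carbon, and C6 is the terminal methylene carbon, double-bonded to C2. The way along the chain from C6 to S3 runs through C2, C1 and O7, and at the saddle point these reacting atoms form a ring of five atoms. In the product, a sulfone, C6-S3 is the new bond, C6-C2 drops to a single bond, C2-C1 rises to a double bond and O7-S3 rises to a double bond. S3 now bears two oxygens, C6 and the methylene carbon next to the ester group, while C1 has become the terminal methylene carbon. Geometries from B3LYP-D3(BJ)/def2-SVP; on them electronic energies in the gas phase, barriers from the reactant at its lowest located minimum. 36.3 kcal/mol at B3LYP/def2-SVP, 35.4 kcal/mol at B3LYP-D3(BJ)/def2-SVP: this step's barrier moves by -0.9 kcal/mol between the two. In its class 98 steps are computed alike, median move -1.2 kcal/mol; eight of ten moves range from -2.2 kcal/mol to +0.3 kcal/mol: this step lies inside that span. The class's median move, -1.2 kcal/mol, is smaller than the allowance, so it is the allowance that counts; the barrier at B3LYP-D3(BJ)/def2-SVP of a next step computed alike is estimated by its barrier at B3LYP/def2-SVP with the class's median added, give or take 1.5 kcal/mol: it held in eight of ten or more of these steps. By themselves this step's two barriers differ by 0.9 kcal/mol; the median puts the sum at 35.1 kcal/mol, a distance of 0.3 kcal/mol: within the allowance. This step is one of the 98 steps counted.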